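Groups at the reacting atoms, straight off the drawing: `[CH:5]#[N+:8][NH-:2].C[C:1]#[C:4]C#N>>C[c:1]1[cH:5][n:8][nH:2][c:4]1C#N`. On the left stands a chain of three heavy atoms, C5, N8 and N2, and each end of it bears one hydrogen and nothing else. N8, in the middle, bears no group at all. It carries the formal plus charge, and N2 carries the formal minus charge. The second molecule is an alkyne with two different ends: C1 bears a methyl group, and C4 bears a cyano group, whose carbon is bonded directly to C4. The triple bond C1-C4 stands between those two groups.

As drawn, from left to right, this step is a 1,3-dipolar cycloaddition of a nitrile imine to an alkyne.

Now the bookkeeping of the bonds. Two bonds form. C5-C1 joins the hydrogen-bearing carbon of the chain to the methyl-bearing carbon of the alkyne. N2-C4 joins the hydrogen-bearing nitrogen of the chain to the cyano-bearing carbon of the alkyne. The atoms joined in the reactants stay joined, so nothing breaks as drawn. Three of the old bonds are drawn differently on the two sides. C5-N8 is a triple bond on the left and a ring bond on the right. C1-C4 is also a triple bond on the left and a ring bond on the right. N8-N2 is a single bond between the two charged nitrogens on the left and a ring bond on the right.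

Walking round the product ring gives C1, C5, N8, N2, C4 and back to C1, which makes five ring atoms. The methyl group is still on C1, and C1 is now bonded to C5, which keeps its hydrogen. The cyano group is still on C4, and C4 is now bonded to N2, which keeps its hydrogen too. N8 stands between C5 and N2 and bears no group. The product carries no formal charges. At the saddle point the reacting atoms C5, N8, N2, C4 and C1 form a ring of five atoms.

A bond's progress is the share made of its change in Wiberg bond order from end to end of the path; the energies, electronic, in the gas phase, at B3LYP-D3(BJ)/def2-SVP, count from the complex of the two partners. This step's barrier is 11.2 kcal/mol and its reaction energy -99.4 kcal/mol. At the saddle point C5-C1 measures 2.25 Å (bond order 0.26) and N2-C4 measures 2.50 Å (bond order 0.16). On the mean the two forming bonds have come 17% of their way at the saddle point; the 149 steps of its class computed alike show a median of 15%, eight of ten between 13% and 17%: this step lies at the upper edge of that span, within a point of its end. Of these steps the half with a reaction energy of -107.9 kcal/mol or under has its saddle points at a median of 14%, the other half at 16%: 2 points apart, the more downhill half the less far along, but step by step the tie is weak (a correlation of +0.44 between reaction energy and progress; under +0.50): in this class the two halves do not part clearly; this step is of the less downhill half. Three classes, computed alike and ordered by their median reaction energies, each with that median and, behind it, the median of how far the bonds have come at its saddle points: this step's own class, 149 steps: -107.9 kcal/mol, 15%; 90 steps of the kind a Wolff rearrangement: -23.2 kcal/mol, 40%; 210 steps of the kind an electrocyclic ring opening of a cyclobutene: -9.5 kcal/mol, 45%. Eight of ten or more of the steps of this step's class keep within 2 points of its median; allow for as much on a next step of the class. At the more reliable ωB97M-V/def2-TZVP the median reaction energy for the Wolff rearrangement would be about -33 kcal/mol in place of -23.2 kcal/mol.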